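`C[C:1]1=[CH:4][C@H:2]2[O:3][C:6](=O)[C@:10]1(C(F)(F)F)[CH:11]=[CH:7]2>>O=[C:6]=[O:3].C[c:1]1[c:10](C(F)(F)F)[cH:11][cH:7][cH:2][cH:4]1`

`O=[C:6]1[O:3][C@@H:2]2[CH:7]=[CH:11][C@@:10]1(C(F)(F)F)[C:1](C(F)(F)F)=[CH:4]2>>O=[C:6]=[O:3].FC(F)(F)[c:10]1[cH:11][cH:7][cH:2][cH:4][c:1]1C(F)(F)F`

The two reactions shown share their class: either one, taken from left to right as drawn, is a retro-Diels-Alder loss of carbon dioxide from the bicyclic adduct of a 2-pyrone and an alkyne.

Same in both, for my own notes: the left-hand side is one molecule, a six-membered carbon ring of C1, C4, C2, C7, C11 and C10, bridged across C10 and C2 by the two-atom lactone unit C6 and O3. C6 carries a carbonyl oxygen, and C10 carries a trifluoromethyl group. The right-hand side is two molecules: carbon dioxide, made up of C6, O3 and that carbonyl oxygen, and a benzene ring made up of the same six ring carbons.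

Two bonds break, the same two in each reaction: C10-C6 and C2-O3. No new bond joins atoms that stand apart on the left. O3-C6 rises to a double bond. The left-hand ring has its double bonds at C1-C4 and C11-C7; in the benzene ring, C10-C11, C10-C1, C7-C2 and C2-C4 gain double-bond character.

The one changed group stands on C1: a methyl group in the methyl member, a trifluoromethyl group in the trifluoromethyl member. On the left-hand side C1 is a double-bond carbon, directly bonded to C10, one end of the broken C10-C6. C2, the atom that gives up O3, lies two bonds from C1 through C4. On the right-hand side C1 is a benzene ring carbon, and the changed group stands right beside the trifluoromethyl group on C10.

A reaction energy is, for both members, the difference between the separate, relaxed molecules of the two sides, left-hand side subtracted from right-hand side; the structures of reactants and products were optimised once, at B3LYP-D3(BJ)/def2-SVP, and their harmonic frequencies come from that level too; the level B3LYP-D3(BJ)/def2-SVP and the gas phase are common to the four reaction energies; a difference of 1.0 kcal/mol or less is too close to call; above that, the lower reaction energy is the more negative or less positive one; in the free energies the temperature is 298.15 K and each molecule is an ideal gas at 1 atm; two product molecules have more free motion than the one reactant had, and only the free energy counts that gain of entropy.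

The methyl member has a reaction energy of -48.8 kcal/mol in electronic energy, the trifluoromethyl member one of -50.4 kcal/mol; the two differ by 1.6 kcal/mol, with the trifluoromethyl member the lower.

In free energy the reaction energy of the methyl member is -62.8 kcal/mol and that of the trifluoromethyl member -63.3 kcal/mol: too close to call, the difference being 0.5 kcal/mol.

Run the trifluoromethyl member's reaction forwards and the methyl member's backwards, on paper: the energy of that exchange is the trifluoromethyl member's reaction energy less the methyl member's.

From electronic energy to free energy, -14.0 kcal/mol is the shift of the methyl member's reaction energy and -12.9 kcal/mol that of the trifluoromethyl member's; with its sign, the difference is -1.6 kcal/mol before and -0.5 kcal/mol after the change, 1.1 kcal/mol apart.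

For this class the count runs over 326 pairs, which draw on 245 reactions: by size, reaction energies shift by 13.4 kcal/mol in the median and differences change by 0.4 kcal/mol; eight in ten differences change by no more than 0.8 kcal/mol; ranking is possible in electronic energy for 247 pairs: in free energy the ranking comes out the same in 213, opposite in none, too close to call in 34; this pair is part of that count.

In the case of one more pair from this class, the difference in free energy can be put equal to the one in electronic energy, a rule that is off by 0.8 kcal/mol or less eight times out of ten; of the 247 ranked pairs the ranking survives in 213; single reaction energies are shifted at least twice as much, 13.4 kcal/mol against 0.4 kcal/mol in the median; what is measured is the change of the kind of energy, not the error of the harmonic treatment.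

Carried over unchanged, this pair's difference would be off by 1.1 kcal/mol, outside the 0.8 kcal/mol allowed; the ranking that can be given in electronic energy, with the trifluoromethyl member lower, is too close to call in free energy.

How often such an estimate holds was counted on some computed cases of the class; for further cases it may hold less often.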